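Which bonds have to be made and broken, between which named atoms, in `COc1cccc([C@@H:7]2[CH:1]=[CH:9][CH:4]=[CH:5]2)c1>>COc1cccc([C:7]2=[CH:1][CH:9]=[CH:4][CH2:5]2)c1`?

As drawn, from left to right, this step is a [1,5]-sigmatropic hydrogen shift.

The bond to be made is H7-C5 and the bond to be broken is H7-C7. The reactant is a cyclopentadiene with an aryl substituent, and its five-membered carbon ring runs from C7 through C1, C9, C4 and C5 back to C7. C7 is the one saturated carbon of this ring. It has four neighbours as drawn: H7, C1, C5 and a carbon of the aryl ring. That aryl ring is a benzene ring with a methoxy group meta to the carbon joined to C7. Neither the methoxy group nor the benzene ring holds a bond that changes. The two double bonds of the reactant are C1-C9 and C4-C5, and the single bond C9-C4 links them. C5 is a ring neighbour of C7, and it carries one hydrogen and no substituent. C1, C9 and C4 each carry one hydrogen as well.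

Four ring bonds change in the same step as H7-C5 and H7-C7. C7-C1 rises to a double bond. C9-C4 rises to a double bond. C1-C9 drops to a single bond. C4-C5 drops to a single bond. The ring stays closed and keeps its five carbons. In the product, C5 is a methylene carbon that bears the former H7 beside its own hydrogen, and C7 bears the aryl group and no hydrogen.

B3LYP-D3(BJ)/def2-SVP for energies, geometries and harmonic frequencies alike, an ideal gas at 298.15 K and 1 atm; in this class one molecule passes through the saddle point, and barriers count from the reactant at its lowest located minimum. A Gibbs free energy of activation adds to the electronic barrier the changes in zero-point energy, thermal enthalpy and, times minus the temperature, entropy. In electronic energy 23.3 kcal/mol, in free energy 21.2 kcal/mol: this reaction's correction comes to -2.1 kcal/mol. 610 reactions counted for the class: a median correction of -1.9 kcal/mol, four in five between -2.9 kcal/mol and -1.1 kcal/mol; here it lies inside that range. A margin of 1.0 kcal/mol around the electronic barrier less 1.9 kcal/mol took in at least four in five of these reactions: keep it for a further reaction. 23.3 kcal/mol less 1.9 kcal/mol leaves 21.4 kcal/mol; computed: 21.2 kcal/mol; the gap, 0.2 kcal/mol, lies inside the margin.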